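Bonds to make and break in `O=c1o[cH:2][cH:6][cH:8][cH:4]1.C1CC1[CH:3]=[CH2:1]>>O=C1O[C@H:2]2[CH:6]=[CH:8][C@@H:4]1[CH2:1][C@H:3]2C1CC1`: C4-C1 and C2-C3 form, while the breaking is confined to double bonds turning single. As drawn, from left to right, this step is a Diels-Alder reaction of a 2-pyrone with an alkene. The pyrone `O=c1[cH:4][cH:8][cH:6][cH:2]o1` is a six-membered ring. Going round it, the ring oxygen stands between the carbonyl carbon and C2, then come C6, C8 and C4, and C4 closes back onto the carbonyl carbon. C2 and C4 are the two ends of that four-carbon stretch, each with one hydrogen: C2 also bears the ring oxygen, C4 the carbonyl carbon. The alkene `[CH2:1]=[CH:3]C1CC1` has C1 as its methylene end, and C3 bears one hydrogen and the cyclopropyl group. C1-C3 drops to a single bond. In the pyrone, C4-C8 and C6-C2 drop to single bonds, and C8-C6 rises to a double bond. New in the product `O=C1O[C@H:2]2[CH:6]=[CH:8][C@@H:4]1[CH2:1][C@H:3]2C1CC1` is a six-membered carbon ring, and the carbonyl carbon and ring oxygen now form a bridge across it, between C4 and C2. C1 is now a methylene link between C4 and C3.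
B3LYP-D3(BJ)/def2-SVP for energies, geometries and harmonic frequencies alike, ideal gases at 298.15 K and 1 atm each; in this class two molecules meet at the saddle point, and barriers count from the separated molecules. From electronic to Gibbs free energy a barrier adds three changes: zero-point energy, thermal enthalpy, and entropy times minus the temperature. This step has an electronic barrier of 17.6 kcal/mol; in free energy it stands at 32.3 kcal/mol: a correction of +14.7 kcal/mol. By itself the entropy term is +14.0 kcal/mol: two molecules that moved freely are one unit at the saddle point, and that motion is now vibration. 180 of this class's steps give a median correction of +15.5 kcal/mol; their middle four fifths span +14.8 kcal/mol to +16.3 kcal/mol; the step told here lies under that range. An estimate for a further step of the class: its electronic barrier and 15.5 kcal/mol on top, give or take 0.8 kcal/mol; at least four counted steps in five bear that out. On this step the rule predicts 33.1 kcal/mol, the calculation finds 32.3 kcal/mol, 0.8 kcal/mol away, inside the margin; the margin is the greater distance from the median to an end of the range, so a step past the end nearer the median may still fall inside it.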